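How high does the saddle point of this step stand? The reaction as drawn is `n1(c2c(c(c(F)cc2c(c(c1)C(O)=O)=O)N1[C@@H]2CCC[C@H](C1)[N:4](CCC[CH2:1][Br:3])C2)F)C1CC1>>c1(F)c(N2C[C@@H]3[N+:4]4(C[C@H]2CCC3)[CH2:1]CCC4)c(F)cc2c(=O)c(C(=O)O)cn(c21)C1CC1.[Br-:3]`. The drawing shows a displacement of bromide by an amine of the same chain, which closes a ring.

Reading the labels, one bond forms, N4-C1, and one breaks, C1-Br3. N4 is a ring nitrogen with no hydrogen on it: it is bonded to two carbons of a bridged ring system and to a chain of four carbons. C1 is the methylene at the other end of that chain, and it carries Br3. Both reacting atoms belong to one molecule, so the new bond closes a ring. The product has a five-membered ring on a nitrogen with a formal positive charge, next to a bromide ion. The fluorinated ring system, with its acid group and cyclopropyl group, is drawn the same on both sides.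

Now the open questions. How close are N4 and C1 at the transition state, and how long is C1-Br3 there? How much of each bond is present in that structure? GFN2-xTB supplied the Wiberg bond orders. Two reference lengths frame the answer. The computed structures have a C1-Br3 length of 1.96 Å in the path's first minimum and an N4-C1 distance of 1.53 Å at the end of the path. Between those pictures stands a structure with an N4-C1 distance of 2.02 Å and C1-Br3 at 2.51 Å at the transition state. The same structure carries a bond order of 0.34 for N4-C1 and a bond order of 0.54 for C1-Br3.

Now the height. Both geometries and energies were obtained with the neural network potential OrbMol v2. Barriers count from the reactant-side minimum, as gas-phase free energy (Grimme's treatment of low modes, at 298 K and 1 atm), unless noted. Reaching that structure costs a 22.9 kcal/mol barrier. And where does the step end? The computation finds a 10.4 kcal/mol reaction energy, from one end of the path to the other, the products staying together as an ion pair. The path began from a single initial conformer. The potential was built to copy ωB97M-V with def2-TZVPD. The uphill reaction energy belongs to the gas phase. A polar solvent stabilises the ammonium and bromide ions, and there such a ring closure runs downhill.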